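Notes on one swap at the carbinol carbon. Drawn out, the first member is `N#Cc1cccc([CH2:6][OH:3])c1.COC[CH:8]=[O:2]>>N#Cc1cccc([CH:6]=[O:3])c1.COC[CH2:8][OH:2]`. C6 carries a 3-cyanophenyl ring, with the cyano group meta to the ring carbon bonded to C6. The second member starts from `[OH:3][CH2:6]c1ncco1`: here C6 sits on the five-membered oxazol-2-yl ring, on the ring carbon between the ring oxygen and the ring nitrogen. The aldehyde `COC[CH:8]=[O:2]` is the same in both, with C8 as its carbonyl carbon and O2 as its oxygen. The group on C6 is the only change, and it sits directly on a reacting atom. H6 moves from C6 to C8 and H3 moves from O3 to O2. Two bonds form, H6-C8 and H3-O2, and two break, H6-C6 and O3-H3. C6-O3 gains double-bond character and C8-O2 drops to a single bond.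

The forecaster reasoned that the barrier would depend mainly on how well the ring copes with the loss of hydride from C6. The forecaster thought the cyano group would disfavour positive charge at C6, but that the benzene ring should still spread it. The forecaster judged that the oxazol-2-yl ring would be a poorer donor than even the cyano-substituted ring. The forecaster reasoned that the ring nitrogen would accept a contact from H3 in the reactant, and that this contact would be given up on the way to the transition state. Both effects should work in the same direction. The forecaster concluded that the oxazol-2-yl member would react more slowly, and that the 3-cyanophenyl member would have the lower barrier by some margin.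

Energies are given in electronic energy at ωB97M-V/def2-TZVP//B3LYP-D3(BJ)/def2-SVP in the gas phase and a barrier is counted from the separated molecules, unless something else is named. The blind forecast that the 3-cyanophenyl member would have the lower barrier holds: the barrier in electronic energy above the separated molecules at ωB97M-V/def2-TZVP//B3LYP-D3(BJ)/def2-SVP in the gas phase for the 3-cyanophenyl member, 22.3 kcal/mol, is lower than that for the oxazol-2-yl member, 28.2 kcal/mol. Going from one group at C6 to the other, the barrier in electronic energy above the separated molecules at ωB97M-V/def2-TZVP//B3LYP-D3(BJ)/def2-SVP in the gas phase of the 3-cyanophenyl member lies 5.9 kcal/mol below that of the oxazol-2-yl member. For the size of that gap, the blind forecast of 2.0 kcal/mol for the gap by which the 3-cyanophenyl member would lie below the other, both barriers taken in electronic energy above the separated molecules at ωB97M-V/def2-TZVP//B3LYP-D3(BJ)/def2-SVP in the gas phase, came out 3.9 kcal/mol too small.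

Now the transition states. By bond order is meant the Wiberg bond order in the IAO basis, at B3LYP-D3(BJ)/def2-SVP. C6 bears the group that was changed. The bonds to ask about next are the two that H6 is passing between. H6-C6 and H6-C8 are about equally far along at the transition state of the 3-cyanophenyl member, and H6-C6 and H6-C8 are about equally far along at the transition state of the oxazol-2-yl member. Then the oxygen side, where H3 travels. At the transition state of the 3-cyanophenyl member, H3-O2 and O3-H3 are about equally far along, and H3-O2 and O3-H3 are about equally far along at the transition state of the oxazol-2-yl member. Placing each saddle point on its path, the transition state is central in both members. Setting the pair side by side, the two members are about the same in the H6-C8 distance, the H3-O2 distance, the H6-C6 distance, the O3-H3 distance, the share of its change in bond order that H6-C8 has made, the share of its change in bond order that H3-O2 has made, the share of its change in bond order that H6-C6 has made and the share of its change in bond order that O3-H3 has made, all at the transition state.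

At the end of the step, the reaction energy in electronic energy between the separate, relaxed molecules of the two sides at ωB97M-V/def2-TZVP//B3LYP-D3(BJ)/def2-SVP in the gas phase for the 3-cyanophenyl member, -6.0 kcal/mol, is lower than that for the oxazol-2-yl member, -1.1 kcal/mol. Worth keeping beside all this, the barrier in electronic energy above the separated molecules at B3LYP-D3(BJ)/def2-SVP in the gas phase for the oxazol-2-yl member, 17.6 kcal/mol, is higher than that for the 3-cyanophenyl member, 12.7 kcal/mol.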